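The discussion opens at the reactant end of the path, with two partners whose bonds all stand as drawn: the azide `N#CC[N:3]=[N+:9]=[N-:4]` and the alkene `C[C:8](C)=[CH:6]C1CC1`. The azide chain runs from N3 through N9 to N4, with the formal positive charge on N9 and the formal negative charge on N4. N3 carries the cyanomethyl group. In the alkene, C8 carries two methyl groups, and C6 carries one hydrogen and a cyclopropyl ring. The drawn product is `C[C:8]1(C)[N:3](CC#N)[N:9]=[N:4][C@@H:6]1C1CC1`. The step drawn here, read from left to right, is a 1,3-dipolar cycloaddition of an azide to an alkene.

Reading the two sides against each other, two bonds form, N3-C8 and N4-C6. The drawn connectivity pairs N3, the nitrogen with the cyanomethyl group, with C8, the carbon with two methyl groups. N4, the nitrogen with no substituent, pairs with C6, the carbon with the cyclopropyl ring. A five-membered ring closes, made of C8, N3, N9, N4 and C6. In the same step C8-C6 drops to a single bond, and N3-N9 drops to a single bond. The drawing has a double bond between N9 and N4 on both sides, and the product carries no formal charges. C8 ends with four neighbours other than hydrogen: two methyl carbons, N3 and C6. C6 has the cyclopropyl ring, its hydrogen, N4 and C8 as neighbours, and the product is drawn with one defined configuration there. The cyano group and the cyclopropyl ring stand unchanged on both sides.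

Two conventions apply to all that comes next. The level is B3LYP-D3(BJ)/def2-SVP in the gas phase, the energies are given in electronic energy and a barrier is counted from the complex of the two partners, unless something else is named. Further, by bond order is meant the Wiberg bond order in the IAO basis, by charge the IAO charge.

The pairs to look at are N3 with C8 and N4 with C6. At 26% of the stretch of the path in which the bonds change, the electronic energy at B3LYP-D3(BJ)/def2-SVP in the gas phase is 18.5 kcal/mol above the complex of the two partners, with N3-C8 at 2.36 Å (bond order 0.16), N4-C6 at 2.29 Å (0.21).

Where does the transition state lie? The transition state comes at 40% of the stretch of the path in which the bonds change. How far have the forming bonds come there? Early or late is judged here by the bond orders: on average the two forming bonds have come 32% of their way at the transition state (early under 40%, late over 60%), which makes it early; the place on the way, in per cent of the stretch, is a second measure. How high is that saddle point? Its height comes out as a barrier of 19.8 kcal/mol at B3LYP-D3(BJ)/def2-SVP in the gas phase, in electronic energy, above the complex of the two partners. Beside it stands a barrier of 24.8 kcal/mol at ωB97M-V/def2-TZVP//B3LYP-D3(BJ)/def2-SVP in the gas phase, in electronic energy, above the complex of the two partners. Along the path the bonds change in one stage.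

Beyond the saddle point, attention stays on N3-C8 and N4-C6. At 76% of the stretch of the path in which the bonds change, the electronic energy at B3LYP-D3(BJ)/def2-SVP in the gas phase is 5.2 kcal/mol above the complex of the two partners, with N3-C8 at 1.89 Å (bond order 0.66), N4-C6 at 1.72 Å (0.80). The path goes on beyond the point at 76% of that stretch: the energy there is still 28.1 kcal/mol above the minimum at the product end of the path. The step as a whole carries a reaction energy of -22.9 kcal/mol at B3LYP-D3(BJ)/def2-SVP in the gas phase, in electronic energy, between the minima at the two ends of the path.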